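Look at what the forecaster had in front of it: the structures, the bonds that change, the level, the medium and the question asked, and not one number of the calculation. You can have the same view: `CN(C1CCN(CC1)C(Cn1c2c(ccc(c2)C(O)=O)c(C2CCCCC2)[c:8]1[CH:6]=[CH2:4])=O)C.[C:9](F)(F)F>>C(Cn1[c:8]([CH:6][CH2:4][C:9](F)(F)F)c(c2c1cc(cc2)C(O)=O)C1CCCCC1)(N1CCC(CC1)N(C)C)=O`. Read the labels with me. C4 is the methylene end of the vinyl group, C6 is its inner carbon, C8 is the ring carbon that bears the group and sits next to the ring nitrogen, and C9 is the carbon of the trifluoromethyl radical. What changes in the drawing? C4-C9 forms, C4-C6 turns into a single bond, and in the product C6 carries the unpaired electron. The change drawn is an attack of a carbon radical on the methylene end of a vinyl arene.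

So how would you reason from there? The forecaster reasoned that the radical was strongly electrophilic and the alkene very electron-rich. It expected polar charge transfer from the substrate to the radical to lower the barrier. The forecaster expected a strongly exothermic step because a strong carbon-carbon bond would be gained and a well-stabilised radical would result. It inferred a very early transition state with a long forming bond. That long bond was the forecaster's one guess at a length, for C4-C9. And the barrier? The forecaster reasoned that tightening the two partners into an oriented transition state would cost some free energy. It concluded with one figure for the free energy barrier.

Now to the calculation. The zero is the complex of the two partners, with gas-phase free energy (Grimme's treatment of low modes, 298 K, 1 atm). A neural network potential named OrbMol v2 supplied both geometries and energies.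

What does the whole step come to? You get a -44.4 kcal/mol reaction energy, between the two end minima. And how high is the climb? The computation shows a 3.0 kcal/mol barrier. The blind forecast of 3.0 kcal/mol for the barrier proved right to the printed digit. The start is one located arrangement of the partners, in one conformer, which need not be the lowest.

Now for the bonds, in three pictures. You read C4-C6 at 1.33 Å at the path's reactant end and C6-C8 at 1.47 Å in the path's first minimum. Next come C4-C6 at 1.34 Å at the transition state and C6-C8 at 1.46 Å in the transition structure. Then stand C4-C6 at 1.50 Å at the end of the path, C6-C8 at 1.38 Å at the product end of the path and C4-C9 at 1.51 Å at the end of the path.

That leaves the new bond in the one picture the forecaster asked about. The calculation places C4-C9 at 2.58 Å in the transition structure. The forecast of 2.40 Å for C4-C9 lay 0.18 Å too short. The potential mimics ωB97M-V in def2-TZVPD.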